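Look at the drawing with me, and begin with the groups at the reacting atoms: `C[C:3]([CH3:9])=[CH:5][N-:1][N+:10]#[C:6]c1ccc(C#N)cc1>>C[C:3](=[CH2:9])/[CH:5]=[N:1]\[N:10]=[CH:6]\c1ccc(C#N)cc1`. C9 is a methyl carbon on C3, C3 carries a second methyl group, and C6 bears a benzene ring with a cyano group para to its point of attachment. The step drawn here, read from left to right, is a [1,6] shift of hydrogen from a methyl group, cis to the dipole on the far carbon of the vinyl group, to the nitrile carbon of an N-vinyl nitrile imine, giving an azine. This shift is one of two rival steps of this nitrile imine, and this calculation does not show it to beat the other, ring closure to a 4H-pyrazole.

What is the reactant? It is an open chain of six atoms running from C9 through C3, C5, N1 and N10 to C6. N1 carries the formal negative charge, N10 carries the formal positive charge, and C5 bears one hydrogen. What is the product? It has no formal charges, and each of its two azine nitrogens has one double bond, with a single bond joining them.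

Which bonds change? H9-C9 breaks and H9-C6 forms, as H9 passes from C9 to C6. C9 is left as a methylene end with two hydrogens, and C6 now holds the former H9 beside its benzene ring. C9-C3 rises to a double bond. C3-C5 drops to a single bond. C5-N1 rises to a double bond. N10-C6 is drawn triple in the reactant and double in the product.

No structure was relaxed in a solvent model: each such model acts on the gas-phase geometries as they are; the barriers told here are electronic energies, all at B3LYP-D3(BJ)/def2-SVP; the zero of every barrier is the reactant at its lowest located minimum. For this step a barrier of 26.1 kcal/mol in the gas phase stands beside one of 25.9 kcal/mol in a conductor-like polarizable continuum model of toluene; the shift with the change of medium is -0.2 kcal/mol. Among the steps counted for the class, 99 in all, eight of ten shifts lie from -0.5 kcal/mol to -0.1 kcal/mol, around a median of -0.3 kcal/mol; this step belongs to those counted and lies within that span. As for a further step of this class, to get the barrier in the conductor-like model of toluene, take 0.3 kcal/mol off the one in the gas phase; the margin on that is 0.2 kcal/mol, the span's greatest distance from the median; the margin tells how well the one medium's barrier can stand in for the other's, nothing on the continuum model's accuracy; more than half of the median shift is margin here (0.2 kcal/mol of 0.3 kcal/mol): the direction carries to a further step, the size much less so. Taking this step as the case, 26.1 kcal/mol less 0.3 kcal/mol is 25.8 kcal/mol; computed in the conductor-like model of toluene, the barrier is 25.9 kcal/mol, so that 0.1 kcal/mol lies between the two, inside the margin; had nothing been taken off, 0.2 kcal/mol would lie between the two.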